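Take this reaction and look at what sits on and next to the reacting atoms: `[BH3-:5][NH3+:8].CC(C)(c1ccncc1)[CH:7]=[O:3]>>[BH2:5][NH2:8].CC(C)(c1ccncc1)[CH2:7][OH:3]`. As drawn, from left to right, this step is a transfer of two hydrogens from an amine borane to a carbonyl group. On the left you have two molecules, `[BH3-:5][NH3+:8]` and `CC(C)([CH:7]=[O:3])c1ccncc1`. What does the amine borane bring? B5 and N8 are joined by a single bond, with a formal minus charge on B5 and a formal plus charge on N8. B5 carries three hydrogens, and H5 is the one among them that moves. N8 also carries three hydrogens, and H8 is the one that moves from there. And the partner? You are looking at an aldehyde: C7 bears one hydrogen, a double bond to O3, and a single bond to a carbon that has no hydrogen of its own. That neighbouring carbon holds two methyl groups and a six-membered pyridine ring, attached through the ring carbon opposite the ring nitrogen. As drawn, the ring and its neighbouring carbon keep all their bonds through the step. Which bonds change, then? H8-N8 breaks, and B5-H5 breaks. H8-O3 forms, and H5-C7 forms. C7-O3 drops to a single bond. What is new on the right? In `CC(C)([CH2:7][OH:3])c1ccncc1`, C7 now bears two hydrogens and O3 bears one, which makes this molecule an alcohol. In `[BH2:5][NH2:8]`, B5 and N8 each bear two hydrogens and carry no formal charge. On geometries from B3LYP-D3(BJ)/def2-SVP throughout: electronic energies in the gas phase, with barriers from the complex of the two partners. Counted from the separated molecules this step's barrier at B3LYP-D3(BJ)/def2-SVP is negative, -5.0 kcal/mol: the two first bind to a complex 13.3 kcal/mol below them, and the saddle point still lies below where they started; so the barriers here count from that complex. Keep basis-set superposition in mind: with a double-zeta basis, partners that sit close use each other's basis functions, so the complex and the saddle point both come out a few kcal/mol too low relative to the separated molecules. This step's barrier reads 8.3 kcal/mol at B3LYP-D3(BJ)/def2-SVP and 9.9 kcal/mol at B3LYP-D3(BJ)/def2-TZVP, a move by +1.6 kcal/mol. Among the 155 steps of its class computed alike the median move is +1.4 kcal/mol; between +0.7 kcal/mol and +1.9 kcal/mol lie eight of ten: this step lies inside that span. For a next step of this class computed alike: add the class's median to the barrier at B3LYP-D3(BJ)/def2-SVP and allow for 0.7 kcal/mol: in eight of ten or more of these steps the sum lay that near the barrier at B3LYP-D3(BJ)/def2-TZVP. On this step itself 8.3 kcal/mol with the median added gives 9.7 kcal/mol, 0.2 kcal/mol from the 9.9 kcal/mol at B3LYP-D3(BJ)/def2-TZVP: within that allowance; taken as it is, the barrier at B3LYP-D3(BJ)/def2-SVP misses that at B3LYP-D3(BJ)/def2-TZVP by 1.6 kcal/mol; this step is itself among the 155 steps counted.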